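`C[C:1]1=[CH:3][CH:7]=[CH:8]C1.FC(F)(F)[CH:6]=[O:5]>>C[C@@:1]12C[C@@H:8]([CH:7]=[CH:3]1)[O:5][C@@H:6]2C(F)(F)F`

`N#C[C:1]1=[CH:3][CH:7]=[CH:8]C1.FC(F)(F)[CH:6]=[O:5]>>N#C[C@:1]12C[C@H:8]([CH:7]=[CH:3]1)[O:5][C@H:6]2C(F)(F)F`

Taken from left to right as drawn, the one reaction is a hetero-Diels-Alder reaction of a diene with a heterodienophile and so is the other.

The methyl member carries a methyl group on C1 where the cyano member carries a cyano group, and that is the single change between the two drawings. On the left-hand side of each reaction stand two molecules. One is a five-membered carbon ring with the varied group on C1 and with double bonds at C1-C3 and C7-C8. The other is trifluoroacetaldehyde, whose carbonyl joins C6 to O5 and whose C6 bears the trifluoromethyl group. On the right-hand side stands one molecule, a bicyclic ether. Two bonds form: C1-C6 and C8-O5. C1-C3 drops to a single bond, C7-C8 drops to a single bond, and C6-O5 drops to a single bond, so the three double bonds of the left-hand side are gone. C3-C7 rises to a double bond. A six-membered ring now runs through C1, C3, C7, C8, O5 and C6, and the methylene carbon bridges C1 and C8. The varied group sits directly on C1, an atom whose bonds change, on both sides of the arrow. On the right-hand side, C1 holds that group along with C3, C6 and the methylene carbon.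

A difference of 1.0 kcal/mol or less is too close to call; above that, the lower reaction energy is the more negative or less positive one; the four numbers rest on the structures optimised in the gas phase; the reaction energies compared are electronic ones, from the single level B3LYP-D3(BJ)/def2-SVP; either member's reaction energy is a difference between the separate, relaxed molecules of the two sides: right-hand side less left-hand side.

In the gas phase, -18.6 kcal/mol is computed as the reaction energy of the methyl member, -11.1 kcal/mol as that of the cyano member: the methyl member is lower in reaction energy by 7.5 kcal/mol.

The reaction energies in a conductor-like polarizable continuum model of toluene are -17.8 kcal/mol (the methyl member) and -10.1 kcal/mol (the cyano member); the methyl member's reaction energy is the lower of the two, by 7.7 kcal/mol.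

On paper, the cyano member's reaction forwards and the methyl member's backwards add up to an exchange, whose energy is the cyano member's reaction energy less the methyl member's.

Putting the conductor-like model of toluene in place of the gas phase shifts the methyl member's reaction energy by +0.8 kcal/mol and the cyano member's by +1.0 kcal/mol; the difference reads +7.5 kcal/mol in the gas phase and +7.7 kcal/mol in the conductor-like model of toluene and so changes by 0.2 kcal/mol.

The count for this class covers 479 pairs built from 470 reactions: a pair's difference changes by a median of 0.3 kcal/mol, against 1.1 kcal/mol for a reaction energy alone, both as sizes; in eight pairs out of ten the change is 0.7 kcal/mol or less; a lower member can be named in the gas phase in 337 pairs: in the conductor-like model of toluene the same member is lower in 324, the other in none, and the call is too close in 13; that count includes this pair.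

On a further pair from this class, carry the difference in the gas phase over unchanged; eight times out of ten the difference in the conductor-like model of toluene lies within 0.7 kcal/mol of that; of the 337 ranked pairs the ranking survives in 324; the 0.3 kcal/mol of a difference compares with 1.1 kcal/mol for a reaction energy on its own: at least double; the accuracy of the continuum model is not what these counts test.

Held against that rule, this pair's difference changes by 0.2 kcal/mol, within the rule's 0.7 kcal/mol; the ranking is the same both times: the methyl member lies lower in the gas phase and in the conductor-like model of toluene.

How often such an estimate holds was counted on some computed cases of the class; for further cases it may hold less often.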